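Start with what sits at the reacting atoms in `CC[N+:7](=[CH2:1])[O-:2].C[C:8](C)=[N:6]CC#N>>CC[N:7]1[CH2:1][C:8](C)(C)[N:6](CC#N)[O:2]1`: the nitrone has a methylene end at C1, an ethyl group on its positively charged nitrogen N7 and a negatively charged oxygen O2, while the imine has two methyl groups on its carbon C8 and a cyanomethyl group on its nitrogen N6. The step drawn here, read from left to right, is a 1,3-dipolar cycloaddition of a nitrone to an imine. This way round is one of two ways in which these two partners could add; calculation alone does not settle which way such partners take in an experiment. The nitrone brings the three-atom unit C1, N7, O2, and the imine brings the two-atom unit C8, N6. Two bonds form: C1-C8 joins the methylene carbon to the imine carbon, and O2-N6 joins the nitrone oxygen to the imine nitrogen. C1-N7 drops to a single bond, and C8-N6 drops to a single bond. The product is a neutral five-membered ring in which oxygen stands between two nitrogens, and C8 now bears four links, none to hydrogen: C1, N6 and its two methyl groups. The transition state of this step is exo. Counted from the separated molecules: electronic energies, gas phase, geometries from B3LYP-D3(BJ)/def2-SVP throughout. This step's barrier is 15.9 kcal/mol at B3LYP-D3(BJ)/def2-SVP and 23.2 kcal/mol at B3LYP-D3(BJ)/def2-TZVP: it moves by +7.3 kcal/mol. The median move among 65 steps of its class computed alike is +5.2 kcal/mol; eight of ten moves range from +4.1 kcal/mol to +6.7 kcal/mol: this step lies over the upper end of that span. For a next step computed alike, put the B3LYP-D3(BJ)/def2-TZVP barrier at the B3LYP-D3(BJ)/def2-SVP barrier plus the class's median, allowance 1.5 kcal/mol: it held in eight of ten or more of these steps. Before anything is added, this step's two barriers stand 7.3 kcal/mol apart; the sum with the median, 21.1 kcal/mol, is 2.1 kcal/mol off, outside the allowance. None of the 65 steps counted is this step.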